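Bonds to make and break, reading off `COC(=O)[CH:5]=[N+:1]=[N-:3].C[CH:9]=[S:4]>>COC(=O)[C@@H:5]1[N:1]=[N:3][C@H:9](C)[S:4]1`: C5-S4 and N3-C9 form, while C5-N1 and S4-C9 each drop to a single bond, and no atom leaves. As drawn, from left to right, this step is a 1,3-dipolar cycloaddition of a diazo compound to a thiocarbonyl group.

Note to self on the left side. The first molecule is methyl diazoacetate. C5 is the diazo carbon: it carries one hydrogen and the methyl ester group, attached through the ester's carbonyl carbon, and it is double-bonded to N1. N1 is the middle atom of the diazo unit, drawn with the formal plus charge, and N3 is the terminal nitrogen, drawn with the formal minus charge. The second molecule is thioacetaldehyde. Its thiocarbonyl carbon C9 carries one hydrogen and a methyl group, and S4 is the sulfur, bonded to C9 alone through a double bond.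

The pairing, as drawn: the diazo carbon C5 goes to the sulfur S4, and the terminal nitrogen N3 goes to the thiocarbonyl carbon C9. N1 gets no new partner. N1-N3 is a double bond as drawn on both sides of the arrow. The ester group and the methyl group on C9 hold no bond on the list.

New in the product is a five-membered ring of C5, N1, N3, C9 and S4, with no formal charge on any atom. C5 now bears the ester group, a hydrogen, N1 and S4; C9 bears the methyl group, a hydrogen, N3 and S4. Both carbons are stereocentres, drawn with defined configuration.

Electronic energies in the gas phase, barriers from the separated molecules; both levels on geometries from B3LYP-D3(BJ)/def2-SVP. This step's barrier is 11.1 kcal/mol at B3LYP/def2-SVP and 3.8 kcal/mol at B3LYP-D3(BJ)/def2-SVP: it moves by -7.3 kcal/mol. In its class, 34 steps computed alike, the same change comes to -8.3 kcal/mol in the median and to between -9.2 kcal/mol and -6.5 kcal/mol in eight of ten: this step lies inside that span. The barrier at B3LYP/def2-SVP with the class's median added came within 1.8 kcal/mol of the barrier at B3LYP-D3(BJ)/def2-SVP in eight of ten or more of these steps: allow for as much on a next step of the class. For this step the sum is 2.8 kcal/mol and the barrier at B3LYP-D3(BJ)/def2-SVP 3.8 kcal/mol: 1.0 kcal/mol apart, within the allowance; with nothing added the two barriers lie 7.3 kcal/mol apart; this step is one of the 34 steps counted.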